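The question is how high the barrier of the step `N[CH-:4]/[NH+:9]=[N:3]\[CH2:2][CH3:1]>>N[CH:4]([NH:9][N:3]=[CH2:2])[CH3:1]` stands at each level of theory available, and how far the number differs from level to level.

On the reactant side, C4 carries an amino group and one hydrogen, and it bears the negative formal charge. Its neighbour N9 carries one hydrogen and the positive formal charge, and N9 is double-bonded to N3. N3 holds an ethyl group, whose methylene carbon is C2 and whose methyl carbon is C1. So C2 and C4 stand at the two ends of a chain of four heavy atoms, with N3 and N9 between them. On the product side, C4 holds the amino group, its hydrogen, N9 and a methyl group, while N3 ends in the terminal methylene carbon C2, and both formal charges are gone. The methyl carbon C1 has therefore moved from C2 to C4. C4-C1 forms, C1-C2 breaks, C2-N3 rises to a double bond, and N3-N9 drops to a single bond.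

The saddle point and the minima on both sides were optimised at B3LYP-D3(BJ)/def2-SVP. Three further levels are single points on those geometries: B3LYP/def2-SVP, then M06-2X/def2-TZVP and ωB97M-V/def2-TZVP. What does each of them do to the barrier of this methyl shift, and what height does each one give? What happens to the reaction energy?

For the energies of this step, barriers are counted from the minimum at the reactant end of the path; unless something else is named they are given in electronic energy, in the gas phase, at B3LYP-D3(BJ)/def2-SVP. The dispersion term separates the geometry's level from the first of the three: at B3LYP-D3(BJ)/def2-SVP, in electronic energy, the D3(BJ) dispersion term lowers the barrier, counted from the minimum at the reactant end of the path, by 1.6 kcal/mol. For the second, in electronic energy in the gas phase, the change from B3LYP-D3(BJ)/def2-SVP to M06-2X/def2-TZVP//B3LYP-D3(BJ)/def2-SVP raises the barrier, counted from the minimum at the reactant end of the path, by 1.6 kcal/mol. For the third, in electronic energy in the gas phase, the change from B3LYP-D3(BJ)/def2-SVP to ωB97M-V/def2-TZVP//B3LYP-D3(BJ)/def2-SVP moves the barrier, counted from the minimum at the reactant end of the path, by 0.5 kcal/mol, which counts as about the same.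

With the shifts in hand, the heights themselves come next. On the geometries optimised at B3LYP-D3(BJ)/def2-SVP, the saddle point's and those of the minima on both sides, the barrier in electronic energy above the minimum at the reactant end of the path in the gas phase comes to 46.0 kcal/mol at B3LYP-D3(BJ)/def2-SVP, 47.6 kcal/mol at B3LYP/def2-SVP, 47.6 kcal/mol at M06-2X/def2-TZVP and 46.5 kcal/mol at ωB97M-V/def2-TZVP.

The product end of the path is the remaining question, and the same levels answer it in the same order. From `CC/N=[NH+]\[CH-]N` to `C=NNC(C)N`, the calculation gives a -21.7 kcal/mol reaction energy in electronic energy between the minima at the two ends of the path at B3LYP-D3(BJ)/def2-SVP in the gas phase. Then comes a -21.4 kcal/mol reaction energy in electronic energy between the minima at the two ends of the path at B3LYP/def2-SVP//B3LYP-D3(BJ)/def2-SVP in the gas phase. The third level in line carries a -24.3 kcal/mol reaction energy in electronic energy between the minima at the two ends of the path at M06-2X/def2-TZVP//B3LYP-D3(BJ)/def2-SVP in the gas phase. The last of the four carries a -25.4 kcal/mol reaction energy in electronic energy between the minima at the two ends of the path at ωB97M-V/def2-TZVP//B3LYP-D3(BJ)/def2-SVP in the gas phase.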